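Question: which bonds change between which atoms in `[CH:2]#[N+:3][NH-:7].O=[N+]([O-])c1ccc([C:8]#[CH:4])cc1>>O=[N+]([O-])c1ccc(-[c:8]2[nH:7][n:3][cH:2][cH:4]2)cc1`, and what margin belongs on the barrier of a further step of its class?

In `[CH:2]#[N+:3][NH-:7]`, the carbon C2 carries one hydrogen and is triply bonded to N3, which bears the formal positive charge; N7 is singly bonded to N3, carries one hydrogen and bears the formal negative charge. In `[CH:4]#[C:8]c1ccc([N+](=O)[O-])cc1`, the triple bond C4-C8 has one hydrogen on C4, while C8 carries a benzene ring with a nitro group in the para position. As drawn, from left to right, this step is a 1,3-dipolar cycloaddition of a nitrile imine to an alkyne. The new bond C2-C4 forms between the two hydrogen-bearing carbons, and the new bond N7-C8 forms between the nitrogen with its hydrogen and the aryl-bearing carbon. C2-N3 and C4-C8, each triple in its reactant, are double in the Kekulé drawing of the product. The formal charges on N3 and N7 are gone from that drawing. The product contains a five-membered ring of C8, N7, N3, C2 and C4, with the aryl group on C8 next to the N-H nitrogen N7.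

No structure was relaxed in a solvent model: each such model acts on the gas-phase geometries as they are; the level is B3LYP-D3(BJ)/def2-SVP throughout, and the kind of energy is electronic; barriers are heights above the separated molecules. This step's barrier is 4.0 kcal/mol in the gas phase and 5.8 kcal/mol in a conductor-like polarizable continuum model of acetonitrile, and the shift is +1.8 kcal/mol. Looking at all 341 counted steps of this class, eight of ten shifts lie from +1.3 kcal/mol to +3.1 kcal/mol, around a median of +2.1 kcal/mol; this step is one of the counted; it lies within that span. With a further step of the class in view, add 2.1 kcal/mol to its barrier in the gas phase to estimate the one in the conductor-like model of acetonitrile; that estimate has a margin of 1.0 kcal/mol, the span's greatest distance from the median; what the margin covers is the shift's spread among the counted steps, not a model's error. This step's barrier by the rule is 4.0 kcal/mol plus 2.1 kcal/mol, which is 6.1 kcal/mol, beside 5.8 kcal/mol computed in the conductor-like model of acetonitrile, so that 0.3 kcal/mol lies between the two, inside the margin; with nothing added the gap would be 1.8 kcal/mol.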